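Bonds to sort out in `C/[C:8](=[N:9]/[CH:6]=[CH:3]\O)[CH2:4]C>>C[C-:8]=[N+:9]=[CH:6][CH:3](O)[CH2:4]C`: C4-C3 has to be made and C4-C8 has to be broken. This step is classed by the bonds that change in it: a carbon-carbon bond forms, a carbon-carbon bond breaks, a carbon-nitrogen single bond becomes a double bond and a carbon-carbon double bond becomes a single bond; the other members are steps that start from one molecule, taken from a public data set and computed anew, that share this pattern. In the steps of one class the same bonds change and the same ones share an atom; the members have at most 9 non-hydrogen atoms.

The reactant is a single open-chain molecule with no formal charges. Its spine runs C8, N9, C6, C3, with a double bond between C8 and N9, a single bond from N9 to C6 and a double bond between C6 and C3. C8 carries a methyl group and an ethyl group, whose methylene carbon is C4. C6 and C3 each carry one hydrogen, and C3 also carries the hydroxyl group. The ethyl group has to get from C8 to C3, three bonds along the chain, and C4 is its attached end at both places. In the same step, C3-C6 drops to a single bond and C6-N9 rises to a double bond. New in the product: C3 is a saturated carbon bearing the ethyl group, the hydroxyl group and its hydrogen; N9 has a formal plus charge and double bonds to both neighbours; C8 is left with its methyl group and a formal minus charge.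

On geometries from B3LYP-D3(BJ)/def2-SVP throughout: electronic energies in the gas phase, with barriers from the minimum at the reactant end of the path. This step's barrier is 88.4 kcal/mol at B3LYP-D3(BJ)/def2-SVP and 92.7 kcal/mol at ωB97M-V/def2-TZVP: it moves by +4.3 kcal/mol. Over 38 steps of the class, computed alike, that change has a median of +5.1 kcal/mol; its middle eight tenths run from +2.8 kcal/mol to +7.4 kcal/mol: this step lies inside that span. Take the barrier at B3LYP-D3(BJ)/def2-SVP of a next step computed alike and add the median of its class; the barrier at ωB97M-V/def2-TZVP should lie within 2.3 kcal/mol of that: the sum lay that near in eight of ten or more of the steps counted. 4.3 kcal/mol is this step's miss with nothing added, 0.8 kcal/mol its miss with the median added (88.4 kcal/mol gives 93.5 kcal/mol, against 92.7 kcal/mol at ωB97M-V/def2-TZVP); the second is within the allowance. This step is one of the 38 steps counted.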